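`CC(C)C[CH2:1][CH2:8][O:5][CH:6]=[O:3]`

On the reacting atoms sit a formyl group and an alkyl chain: C8 is a methylene carrying the ester oxygen O5, C1 is the methylene next to it, and C1 also carries an isobutyl group. The step as drawn: `CC(C)C[CH2:1][CH2:8][O:5][CH:6]=[O:3]>>CC(C)C[CH:1]=[CH2:8].[O:5]=[CH:6][OH:3]`. The step drawn here, read from left to right, is an ester pyrolysis (syn elimination of an acid from a carboxylic or carbonic ester).

The reactant `CC(C)C[CH2:1][CH2:8][O:5][CH:6]=[O:3]` is a formate ester, open-chain and uncharged. Its alcohol part holds six carbons: C8, C1, one further methylene, a methine and the two methyl groups on that methine. The acid part is C6, a formyl carbon with its own hydrogen, bonded to the carbonyl oxygen O3 and to O5. C8 bears two hydrogens, and its other two bonds go to C1 and O5. C1 bears two hydrogens as well, and one of them is H1, the one that moves. The branch stands two bonds away from C1, outside the reacting atoms.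

Six bonds change. H1-C1 breaks and H1-O3 forms, handing the hydrogen from carbon to the carbonyl oxygen. C8-O5 breaks, cutting the ester from its chain. C1-C8 rises to a double bond. O5-C6 rises to a double bond, and C6-O3 drops to a single bond. At the saddle point the reacting atoms form a ring of six atoms: C1, C8, O5, C6, O3 and H1. Two products leave: `[CH2:8]=[CH:1]CC(C)C`, a terminal alkene whose new double bond joins C1, now with one hydrogen and the isobutyl group, to C8, now a methylene end; and `[O:5]=[CH:6][OH:3]`, formic acid, where O5 is the carbonyl oxygen and O3 bears the former H1 as a hydroxyl group.

On geometries from B3LYP-D3(BJ)/def2-SVP throughout: electronic energies in the gas phase, with barriers from the reactant at its lowest located minimum. 55.6 kcal/mol at M06-2X/def2-TZVP, 53.0 kcal/mol at ωB97M-V/def2-TZVP: this step's barrier moves by -2.6 kcal/mol between the two. In its class, 151 steps computed alike, the same change comes to -2.5 kcal/mol in the median and to between -2.8 kcal/mol and -1.5 kcal/mol in eight of ten: this step lies inside that span. Add the class's median to a barrier at M06-2X/def2-TZVP: in eight of ten or more of these steps the sum lay within 1.0 kcal/mol of the barrier at ωB97M-V/def2-TZVP; on a next step of the class allow for as much. For this step too the sum came within the allowance: 53.1 kcal/mol, 0.1 kcal/mol from its barrier at ωB97M-V/def2-TZVP; taken as it is, the barrier at M06-2X/def2-TZVP misses that at ωB97M-V/def2-TZVP by 2.6 kcal/mol; this step is itself among the 151 steps counted.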